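Look at the board with me: `N[C:3](=O)[C:8](N)=O.C/[CH:2]=[CH:4]/N>>C[CH:2]([C:3](N)=O)[CH:4](N)[C:8](N)=O`.

The forecaster thought of an insertion: the carbon-carbon double bond should push into the bond between the two carbonyl carbons. Now let us name the players. Partner A is `N[C:3](=O)[C:8](N)=O`, which bears C3 and C8, and partner B is `C/[CH:2]=[CH:4]/N`, which bears C2 and C4.

What can you read off the drawing? C2 carries the methyl group and C4 carries an amino group, while C3 and C8 are the two carbonyl carbons, each with its own amino group. Two bonds form, C2-C3 and C4-C8. C8-C3 breaks, and C4-C2 drops to a single bond. Count along the chain of the product: C3, C2, C4, C8. The two carbonyl carbons that sat side by side now have two carbons between them.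

How high should such a step be? The forecaster reasoned that a thermal exchange of one sigma bond for two across a pi bond would be orbitally mismatched. It argued that breaking a sigma bond between two carbonyl carbons would be expensive. It also assumed that the orbital overlap would be poor. The forecaster guessed its barrier from those costs.

And how lopsided should the structure at the top be? The forecaster reasoned that the amino group on C4 would make C2 the electron-rich end. It expected bonding from C2 to C3 to push electron density onto the carbonyl oxygen on C3. That push should weaken the bond between the carbonyl carbons. It expected positive charge building at C4 to encourage C8 to move across. The forecaster pictured C2-C3 mostly formed and C4-C8 barely begun. It concluded that the transition state would still be central overall, and it guessed a length for each of those two bonds.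

Turn now to the calculation. For the energies that come, energies are given in electronic energy at ωB97M-V/def2-TZVP//B3LYP-D3(BJ)/def2-SVP in the gas phase, unless something else is named, and a barrier is counted from the complex of the two partners. For the bonds and atoms, by bond order is meant the Wiberg bond order in the IAO basis, by charge the IAO charge, at B3LYP-D3(BJ)/def2-SVP.

Start with the frontier orbitals. Partner B offers the HOMO of partner B at -5.3 eV at B3LYP-D3(BJ)/def2-SVP, and partner A offers the LUMO of partner A at -1.0 eV at B3LYP-D3(BJ)/def2-SVP. Which pairing sits closest? The gap from the HOMO of partner B to the LUMO of partner A at B3LYP-D3(BJ)/def2-SVP, 4.3 eV, is smaller than the gap from the HOMO of partner A to the LUMO of partner B at B3LYP-D3(BJ)/def2-SVP, 8.0 eV.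

How much charge crosses between the two? Partner A has taken up 0.50 e of charge at the transition state, and partner B has given up 0.50 e of charge at the transition state.

What does it take to reach the top? The electronic distortion energy of partner A at B3LYP-D3(BJ)/def2-SVP in the gas phase, 89.4 kcal/mol, is larger than that of partner B, 27.9 kcal/mol. Against that stands an electronic interaction energy of -69.2 kcal/mol between the two distorted partners at the transition state at B3LYP-D3(BJ)/def2-SVP in the gas phase.

Now for the height of the step itself, on three levels of theory. With the saddle point and the minima on both sides kept as optimised at B3LYP-D3(BJ)/def2-SVP, the barrier in electronic energy above the complex of the two partners in the gas phase comes to 56.8 kcal/mol at B3LYP-D3(BJ)/def2-SVP, 60.4 kcal/mol at M06-2X/def2-TZVP and 58.9 kcal/mol at ωB97M-V/def2-TZVP. The blind forecast of 48.0 kcal/mol for the barrier in electronic energy above the complex of the two partners at ωB97M-V/def2-TZVP//B3LYP-D3(BJ)/def2-SVP in the gas phase came out 10.9 kcal/mol too low.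

What about the two ends of the path? Across the step you get a reaction energy in electronic energy between the minima at the two ends of the path at ωB97M-V/def2-TZVP//B3LYP-D3(BJ)/def2-SVP in the gas phase that comes to -16.5 kcal/mol.

Next, the structure at the top. The calculation locates a saddle point with a single imaginary frequency of 460i cm-1. Which motion carries that mode? Of the stretching of the three forming and breaking bonds in the imaginary mode, C8-C3 makes up 70%, and of the stretching of the three forming and breaking bonds in the imaginary mode, C4-C8 makes up 25%. Does the path pause anywhere on its way? The path runs in one stage.

Take the bonds one at a time, beginning with the one from C4 to C8. The optimised structure has C4-C8 measuring 2.45 Å at the transition state. The forecast of 2.45 Å for C4-C8 came out exactly right, which counts as a hit.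

Then comes the bond from C2 to C3, and here you read C2-C3 measuring 1.56 Å. The forecast of 2.00 Å for C2-C3 came out 0.44 Å too long. For comparison, the finished bond has C2-C3 measuring 1.53 Å at the product end of the path.

For the bond that breaks you get C8-C3 measuring 1.54 Å at the reactant end of the path and C8-C3 measuring 2.05 Å at the transition state.

The double bond of partner B shows a bond order of 1.03 for C4-C2.

How far has each of the other bonds come? C2-C3 stands at 92% of its change in bond order. C8-C3 stands at 50% of its change in bond order. C4-C8 stands at 14% of its change in bond order. The three forming and breaking bonds have made 52% of their change in bond order on average.

Where does that leave the structure as a whole? The blind forecast that the transition state would be central holds: the saddle point is central.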